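Two carbon-carbon bonds have to be made in `N#C[C:3]([CH:1]=[CH2:4])=[CH2:9].CCOC(=O)[C:5]#[CH:8]>>CCOC(=O)[C:5]1=[CH:8][CH2:9][C:3](C#N)=[CH:1][CH2:4]1`: C4-C5 and C9-C8. Each joins one end of the four-carbon chain of `[CH2:4]=[CH:1][C:3](=[CH2:9])C#N` to one alkyne carbon of `[CH:8]#[C:5]C(=O)OCC`. The chain runs C9, C3, C1, C4, with double bonds at C3-C9 and C4-C1 and the cyano group on C3. The alkyne is C5-C8, with the ester group on C5 and a hydrogen on C8. As drawn, no bond breaks outright; the change lies in the bond orders of the carbon skeleton. C3-C9 and C4-C1 each drops to a single bond, C1-C3 rises to a double bond, and C5-C8 goes from a triple to a double bond. The product `CCOC(=O)[C:5]1=[CH:8][CH2:9][C:3](C#N)=[CH:1][CH2:4]1` is a six-membered ring of C5, C8, C9, C3, C1 and C4, with the ester group on C5 and the cyano group on C3. Three questions stand open. How high does the saddle point lie above the separated molecules? How far does that number move when the energy is taken at other levels on the same geometries? Where does the step end in energy?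

The step drawn here, read from left to right, is a Diels-Alder reaction with an alkyne as the dienophile. Turning an acyl group about its bond to the alkyne carbon can give more than one saddle point, and only one of them is given here, so its barrier is not shown to be the lowest; in a check of twelve reactions of ester and ketone alkynes (b3lyp-d3bj with def2-svp, three starts each, one group turned) two or three were found, the next about as high as the lowest on ten.

Any barrier quoted for this saddle point carries a kind of energy, a zero, a level and a medium. The level is ωB97M-V/def2-TZVP//B3LYP-D3(BJ)/def2-SVP in the gas phase, the energies are given in electronic energy and a barrier is counted from the separated molecules, unless something else is named. For this step the calculation finds a barrier that comes to 17.7 kcal/mol above the separated molecules, in electronic energy at ωB97M-V/def2-TZVP//B3LYP-D3(BJ)/def2-SVP in the gas phase. The same geometries can then go to other levels. The barrier in electronic energy above the separated molecules in the gas phase, always with the saddle point and the minima on both sides as optimised at B3LYP-D3(BJ)/def2-SVP, comes to 11.2 kcal/mol at B3LYP-D3(BJ)/def2-SVP, 17.3 kcal/mol at ωB97X-D/6-311+G(d,p), 15.8 kcal/mol at ωB97X-D/def2-SVP and 17.7 kcal/mol at ωB97M-V/def2-TZVP. Each shift is read against the level at which the geometries were optimised. With B3LYP-D3(BJ)/def2-SVP as the reference, ωB97X-D/6-311+G(d,p)//B3LYP-D3(BJ)/def2-SVP gives a barrier, counted from the separated molecules, that is 6.1 kcal/mol higher, in electronic energy in the gas phase. With B3LYP-D3(BJ)/def2-SVP as the reference, ωB97X-D/def2-SVP//B3LYP-D3(BJ)/def2-SVP gives a barrier, counted from the separated molecules, that is 4.6 kcal/mol higher, in electronic energy in the gas phase.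

What remains is where the step leads. The step closes with a reaction energy that comes to -69.7 kcal/mol between the minima at the two ends of the path, in electronic energy at ωB97M-V/def2-TZVP//B3LYP-D3(BJ)/def2-SVP in the gas phase. The same two minima have a reaction energy that comes to -71.4 kcal/mol between the minima at the two ends of the path, in electronic energy at B3LYP-D3(BJ)/def2-SVP in the gas phase.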